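The step `[CH2:8]=[N+:3]=[N-:5].O=[N+]([O-])c1cccc([C:6]#[CH:4])c1>>O=[N+]([O-])c1cccc([C:6]2=[CH:4][N:5]=[N:3][CH2:8]2)c1` has to make two bonds, C8-C6 and N5-C4. No bond breaks outright. Of the bonds already present, C8-N3 drops to a single bond and C6-C4 drops to a double bond. C8 and N5 are the two ends of the chain C8, N3, N5, while C6 and C4 are the two alkyne carbons, and C6 carries the benzene ring with its nitro group. The product holds a ring of five atoms: C6, C4, N5, N3 and C8. The step drawn here, read from left to right, is a 1,3-dipolar cycloaddition of a diazo compound to an alkyne.

How high is the saddle point of this step? Does one number say it, and if several do, how do they differ? From where is the count to begin?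

What follows is electronic energy at ωB97M-V/def2-TZVP on geometries from B3LYP-D3(BJ)/def2-SVP in the gas phase wherever nothing else is named, with each barrier counted from the separated molecules. The calculation places the saddle point at a 16.9 kcal/mol barrier in electronic energy above the separated molecules at ωB97M-V/def2-TZVP//B3LYP-D3(BJ)/def2-SVP in the gas phase. This figure is the bottom rung of a ladder of energies for one and the same structure. The next rung is an 18.3 kcal/mol barrier in electronic energy with zero-point energy above the separated molecules at ωB97M-V/def2-TZVP//B3LYP-D3(BJ)/def2-SVP in the gas phase. Then comes a 17.6 kcal/mol barrier in enthalpy above the separated molecules at ωB97M-V/def2-TZVP//B3LYP-D3(BJ)/def2-SVP in the gas phase. The rung after that is a 28.8 kcal/mol barrier in free energy (harmonic, 1 atm) above the separated molecules at ωB97M-V/def2-TZVP//B3LYP-D3(BJ)/def2-SVP in the gas phase.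

The vibrations can also be handled in another way. The treatment of low modes after Grimme gives each vibration an entropy between that of a harmonic oscillator and that of a free rotor, nearer the rotor the softer the vibration, while zero-point energy and enthalpy stay harmonic. With this treatment the saddle point stands at a 29.9 kcal/mol barrier in free energy (low modes after Grimme, 1 atm) above the separated molecules at ωB97M-V/def2-TZVP//B3LYP-D3(BJ)/def2-SVP in the gas phase.

The standard state is the last choice in this series. Changing it turns the harmonic figure into a 26.9 kcal/mol barrier in free energy (harmonic, 1 M) above the separated molecules at ωB97M-V/def2-TZVP//B3LYP-D3(BJ)/def2-SVP in the gas phase. The matching figure for the treatment of low modes is a 28.0 kcal/mol barrier in free energy (low modes after Grimme, 1 M) above the separated molecules at ωB97M-V/def2-TZVP//B3LYP-D3(BJ)/def2-SVP in the gas phase.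

Every count so far begins at the separated molecules. The two partners also form a complex, the minimum at the reactant end of the path, and this minimum is a starting point of its own. This second zero gives a 20.1 kcal/mol barrier in electronic energy above the complex of the two partners at ωB97M-V/def2-TZVP//B3LYP-D3(BJ)/def2-SVP in the gas phase. The treatment of low modes gives a 22.3 kcal/mol barrier in free energy (low modes after Grimme, 1 atm) above the complex of the two partners at ωB97M-V/def2-TZVP//B3LYP-D3(BJ)/def2-SVP in the gas phase.

Beyond the saddle point the path runs on to the ring. The path ends with a -53.3 kcal/mol reaction energy in electronic energy between the minima at the two ends of the path at ωB97M-V/def2-TZVP//B3LYP-D3(BJ)/def2-SVP in the gas phase. The same path shows a -50.3 kcal/mol reaction energy in electronic energy between the minima at the two ends of the path at B3LYP-D3(BJ)/def2-SVP in the gas phase.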